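Bonds to make and break, by atom label, in this reaction: `CC(=O)N(C)[C:4](C)=[CH2:9].C[C:5](=[O:6])[O:7][OH:8]>>CC(=O)N(C)[C@@:4]1(C)[CH2:9][O:8]1.C[C:5]([OH:6])=[O:7]`. As drawn, from left to right, this step is an epoxidation of an alkene by a peracid (the Prilezhaev reaction). Three bonds form and two break, and three others change order. Start with the alkene, `CC(=O)N(C)[C:4](C)=[CH2:9]`. Its double bond joins C4 and C9. C9 is a terminal methylene carrying two hydrogens. C4 carries a methyl group and a nitrogen, and that nitrogen carries a methyl group of its own and an acetyl group, so an amide nitrogen sits directly on the alkene. The peracid is `C[C:5](=[O:6])[O:7][OH:8]`, peracetic acid. C5 is its carbonyl carbon, double-bonded to O6 and single-bonded to a methyl group and to O7. O7 is joined to O8 in the peroxide link, and O8 carries H8. O8 is the atom that passes to the alkene: C9-O8 and C4-O8 are the new bonds to it, and C9-C4 drops to a single bond. O8-O7 breaks. H8 passes from O8 to O6, so O8-H8 breaks and H8-O6 forms. In the acid part, C5-O7 rises to a double bond and C5-O6 drops to a single bond. New in `CC(=O)N(C)[C@@:4]1(C)[CH2:9][O:8]1` is a three-membered ring of C4, C9 and O8, an epoxide, and C4 now bears O8, C9, the methyl group and the amide nitrogen, with one configuration drawn at that stereocentre. The other product, `C[C:5](=[O:7])[OH:6]`, is acetic acid, with the former H8 on O6. The geometries come from B3LYP-D3(BJ)/def2-SVP; the barriers, electronic energies in the gas phase, count from the separated molecules. 7.7 kcal/mol at B3LYP-D3(BJ)/def2-SVP, 10.6 kcal/mol at B3LYP-D3(BJ)/def2-TZVP: this step's barrier moves by +2.9 kcal/mol between the two. Among the 176 steps of its class computed alike the median move is +1.9 kcal/mol; between +0.8 kcal/mol and +3.0 kcal/mol lie eight of ten: this step lies inside that span. Add the class's median to a barrier at B3LYP-D3(BJ)/def2-SVP: in eight of ten or more of these steps the sum lay within 1.1 kcal/mol of the barrier at B3LYP-D3(BJ)/def2-TZVP; on a next step of the class allow for as much. This step's own sum, 9.6 kcal/mol, misses its barrier at B3LYP-D3(BJ)/def2-TZVP by 1.0 kcal/mol: within the allowance; taken as it is, the barrier at B3LYP-D3(BJ)/def2-SVP misses that at B3LYP-D3(BJ)/def2-TZVP by 2.9 kcal/mol; this step is one of the 176 steps counted.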